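I start with what is drawn: `CS/[CH:2]=[CH:4]/[CH:7]=[CH2:6].O=C1C[C:3](=[CH2:5])C(=O)O1>>CS[C@@H:2]1[CH:4]=[CH:7][CH2:6][CH2:5][C@:3]12CC(=O)OC2=O`. C2 carries the methylthio group. It is one end of the chain C2, C4, C7, C6, and C6 is a bare methylene end. C3 sits in a five-membered ring with two carbonyl groups, and one of those carbonyl groups stands right next to it. C5 is the methylene end hanging off C3.

Two bonds form: C6-C5 and C2-C3. C4-C2 drops to a single bond. C6-C7 drops to a single bond. C5-C3 drops to a single bond. C7-C4 rises to a double bond. The reacting atoms form a ring of six atoms, and the transition state is exo.

As drawn, from left to right, this step is a Diels-Alder reaction.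

How high should the climb be? The forecaster reasoned that the diene was electron-rich and the alkene electron-poor. A pairing of that kind should give a barrier below that of an unactivated one. The quaternary carbon being built at C3 and the stereocenter at C2 should add repulsion. It expected these effects to offset each other in part.

And the energy of the step? The forecaster reasoned that trading two pi bonds for two sigma bonds should make it exothermic. It expected the lost conjugation at sulfur and at the carbonyl to give some of that back. The spiro quaternary carbon should give back more.

Now I need energies. Barriers are counted from the separated molecules; unless something else is named they are given in electronic energy, in the gas phase, at ωB97M-V/def2-TZVP//B3LYP-D3(BJ)/def2-SVP.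

The calculation finds a 10.6 kcal/mol barrier in electronic energy above the separated molecules at ωB97M-V/def2-TZVP//B3LYP-D3(BJ)/def2-SVP in the gas phase. The blind forecast of 19.0 kcal/mol for the barrier in electronic energy above the separated molecules at ωB97M-V/def2-TZVP//B3LYP-D3(BJ)/def2-SVP in the gas phase came out 8.4 kcal/mol too high.

I go through the kinds of energy. Zero-point energy comes first, and I get a 12.6 kcal/mol barrier in electronic energy with zero-point energy above the separated molecules at ωB97M-V/def2-TZVP//B3LYP-D3(BJ)/def2-SVP in the gas phase. Enthalpy is next, with an 11.8 kcal/mol barrier in enthalpy above the separated molecules at ωB97M-V/def2-TZVP//B3LYP-D3(BJ)/def2-SVP in the gas phase. Harmonic free energy brings a 27.0 kcal/mol barrier in free energy (harmonic, 1 atm) above the separated molecules at ωB97M-V/def2-TZVP//B3LYP-D3(BJ)/def2-SVP in the gas phase. Changing the standard state gives a 25.1 kcal/mol barrier in free energy (harmonic, 1 M) above the separated molecules at ωB97M-V/def2-TZVP//B3LYP-D3(BJ)/def2-SVP in the gas phase.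

The treatment of low modes after Grimme places each vibration's entropy between that of a harmonic oscillator and that of a free rotor, closer to the rotor the softer the vibration, while zero-point energy and enthalpy stay harmonic. With it I reach a 27.2 kcal/mol barrier in free energy (low modes after Grimme, 1 atm) above the separated molecules at ωB97M-V/def2-TZVP//B3LYP-D3(BJ)/def2-SVP in the gas phase. Changing the standard state here leaves me with a 25.3 kcal/mol barrier in free energy (low modes after Grimme, 1 M) above the separated molecules at ωB97M-V/def2-TZVP//B3LYP-D3(BJ)/def2-SVP in the gas phase.

Now the starting point. The two partners can also meet in a complex, and I can count from there. That zero yields an 18.2 kcal/mol barrier in electronic energy above the complex of the two partners at ωB97M-V/def2-TZVP//B3LYP-D3(BJ)/def2-SVP in the gas phase. For the same zero I also note a 20.7 kcal/mol barrier in free energy (low modes after Grimme, 1 M) above the complex of the two partners at ωB97M-V/def2-TZVP//B3LYP-D3(BJ)/def2-SVP in the gas phase. Counted from the complex of the two partners the barrier in electronic energy at B3LYP-D3(BJ)/def2-SVP in the gas phase is 10.3 kcal/mol higher than counted from the separated molecules. The depth of the complex is no sharp number here: in a double-zeta basis close partners borrow each other's basis functions, and that lowers both the complex and the transition state by a few kcal/mol against the separated molecules.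

Where does the step lead? The blind forecast of -33.0 kcal/mol for the reaction energy in electronic energy between the separate, relaxed molecules of the two sides at ωB97M-V/def2-TZVP//B3LYP-D3(BJ)/def2-SVP in the gas phase came out 14.2 kcal/mol too high. I get a reaction energy in electronic energy between the separate, relaxed molecules of the two sides at ωB97M-V/def2-TZVP//B3LYP-D3(BJ)/def2-SVP in the gas phase that comes to -47.2 kcal/mol. I find a reaction energy in electronic energy between the minima at the two ends of the path at ωB97M-V/def2-TZVP//B3LYP-D3(BJ)/def2-SVP in the gas phase that comes to -39.6 kcal/mol. I also note a reaction energy in electronic energy between the minima at the two ends of the path at B3LYP-D3(BJ)/def2-SVP in the gas phase that comes to -35.3 kcal/mol.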